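`[CH2:1]1[N:8]([CH3:9])[CH2:7][C@@H:6]([C:3](NCc2ccc(cc2)CNC(=O)c2c(cc(Cl)cc2)Cl)=O)[C@H:4]([c:2]2ccc(Cl)cc2)[CH2:5]1`

A saturated nitrogen ring bears a chlorophenyl ring directly at C4 and, through an amide at C6, a methylene and a central benzene ring, whose opposite position leads by another methylene and amide to a dichlorophenyl ring: `[CH2:1]1[N:8]([CH3:9])[CH2:7][C@@H:6]([C:3](NCc2ccc(cc2)CNC(=O)c2c(cc(Cl)cc2)Cl)=O)[C@H:4]([c:2]2ccc(Cl)cc2)[CH2:5]1`. The motion belongs to the ring atoms C1, C5, C4, C6, C7 and N8, while the aryl group C2, the amide carbon C3 and the methyl C9 ride on them. No bond forms or breaks: this is a piperidine ring leaving its chair. The chain beyond C3 stays outside the moving part. A neural network potential named OrbMol v2 yielded energies and structures.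

The forecaster took the start for the poorer chair: the groups on C4 and C6 sat well as equatorial substituents, but the methyl C9 on N8 was judged axial and pressed by syn-axial contacts with ring hydrogens. That stored strain, the forecaster reasoned, offset part of the usual cost of leaving a chair. Nitrogen in the ring was thought to soften the torsions around N8 and trim the eclipsing penalty a little. As the ring twisted, the forecaster pictured the methyl swinging outward and losing its contacts, which took something off both the barrier and the end point. Part of that was added back at the barrier, for C2 and C3 seemed likely to pass a near-eclipsed arrangement along C4-C6. The forecaster also allowed the amide hydrogen to lean toward the lone pair on N8, a contact judged to give the end point slight extra stabilisation. On balance, the forecaster settled on a barrier somewhat under that of a simple saturated ring and an end point also under the simple ring's value.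

A chair lies at the start and a twist-boat at the end. In the chair, C2 on C4 is equatorial, C3 on C6 is equatorial and C9 on N8 is axial. The path starts from this chair, which need not be the lower one. At the saddle point the total pucker of the ring comes to 0.56 Å; it is 0.55 Å in the chair and 0.78 Å in the twist-boat. The sum of the three bond angles at N8 goes from about 340° in the chair to 341° at the transition state and to about 335° in the twist-boat.

The zero is the first minimum, with gas-phase electronic energy, save where noted. The path crosses a barrier of 12.0 kcal/mol in electronic energy. The barrier rests on a single starting conformer. The guess of 9.0 kcal/mol for the barrier in electronic energy lay 3.0 kcal/mol too low. The thermal correction gives a free energy barrier of 12.2 kcal/mol at 298 K (low modes after Grimme). The potential mimics ωB97M-V/def2-TZVPD. The second minimum sits 5.0 kcal/mol above the first in electronic energy. For end minus start in electronic energy the guess came to 3.5 kcal/mol, 1.5 kcal/mol too low. In free energy at 298 K the end lies at 5.2 kcal/mol against the start. The profile also gives a return barrier of 7.0 kcal/mol in electronic energy. This is the first leg of a ring inversion; the way on to the other chair was not computed.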